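`C[c:6]1oc(=O)[cH:3][cH:5][cH:9]1.FC(F)(F)[C:4]#[CH:8]>>C[C@:6]12OC(=O)[C@H:3]([CH:5]=[CH:9]1)[C:4](C(F)(F)F)=[CH:8]2`

`C[c:6]1oc(=O)[cH:3][cH:5][cH:9]1.CS[C:4]#[CH:8]>>CS[C:4]1=[CH:8][C@:6]2(C)OC(=O)[C@H:3]1[CH:5]=[CH:9]2`

The two reactions drawn here belong to one class: read from left to right, each is a Diels-Alder reaction of a 2-pyrone with an alkyne.

The single change between the two structures is the group on C4 of the alkyne: the trifluoromethyl member has a trifluoromethyl group there, and the methylthio member has a methylthio group. The other alkyne carbon, C8, carries a hydrogen atom in both. The second partner is one molecule in both members: a pyrone, a six-membered unsaturated lactone ring with a methyl group on the ring carbon bonded to the ring oxygen. That methyl-bearing carbon is C6; from it the ring runs through C9 and C5 to C3, which is bonded to the carbonyl carbon. These four carbons make up the diene. In both members, two bonds form, C3-C4 and C6-C8, and no bond breaks. C3-C5 and C9-C6 each drop to a single bond, and C5-C9 rises to a double bond. C4-C8 is a triple bond in the alkyne and a double bond in the product. The changed group therefore sits directly on an atom that gains a bond. Each product is a bridged bicyclic lactone with C3 and C6 as bridgeheads, joined by three bridges: C5-C9, C4-C8 and the ester link.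

A gap is called only where it is larger than 1.0 kcal/mol; for either member a barrier is the height above the separated molecules; the numbers compared are electronic energies in the gas phase; one set of geometries, from B3LYP-D3(BJ)/def2-SVP, serves both levels.

The trifluoromethyl member's barrier stands at 16.4 kcal/mol and the methylthio member's at 17.7 kcal/mol at B3LYP-D3(BJ)/def2-SVP; the trifluoromethyl member's is the lower by 1.3 kcal/mol.

At B3LYP-D3(BJ)/def2-TZVP, the trifluoromethyl member has a barrier of 20.4 kcal/mol and the methylthio member one of 20.8 kcal/mol; at 0.4 kcal/mol apart the two are too close to call.

With the change of level the trifluoromethyl member's barrier moves by +4.0 kcal/mol and the methylthio member's by +3.1 kcal/mol; the methylthio member's barrier less the trifluoromethyl member's makes a gap of +1.3 kcal/mol before the change and of +0.4 kcal/mol after, a move of 0.9 kcal/mol.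

Taking the counted pairs of the class together, 533 pairs of 315 reactions, a barrier's move has a median size of 3.7 kcal/mol, a gap's move one of 0.5 kcal/mol, and eight of ten gaps move by no more than 1.0 kcal/mol; where the gap is called at B3LYP-D3(BJ)/def2-SVP, in 344 pairs, the order holds at B3LYP-D3(BJ)/def2-TZVP in 296, turns in none and is too close to call in 48; the count takes in this pair too.

As for a further pair of this class, the gap at B3LYP-D3(BJ)/def2-SVP carries over to B3LYP-D3(BJ)/def2-TZVP as it is, within 1.0 kcal/mol in eight cases of ten; a single barrier is another matter: its median move, 3.7 kcal/mol, is at least twice the gap's, 0.5 kcal/mol; the 1.0 kcal/mol comes from the spread of the gaps' moves and says nothing of the error of either level.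

Worked on this pair: a move of 0.9 kcal/mol, within the allowance of 1.0 kcal/mol; and the order that is called at B3LYP-D3(BJ)/def2-SVP cannot be called at B3LYP-D3(BJ)/def2-TZVP.

How often such an estimate holds was counted on some computed cases of the class; for further cases it may hold less often.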